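In the labelled drawing `C[CH2:1][OH:3].C[C@H](C(F)F)[CH:7]=[O:2]>>C[CH:1]=[O:3].C[C@H](C(F)F)[CH2:7][OH:2]`, C1 carries a methyl group, the hydroxyl oxygen O3 with its hydrogen H3, and H1 beside a second hydrogen. On the other partner, C7 is the carbon of a carbonyl group with O2 as its oxygen, and the carbon next to C7 bears a methyl group, a difluoromethyl group and one hydrogen. That neighbouring carbon is a stereocentre, and the drawing gives it the same substituents on both sides of the arrow. Neither fluorine sits on a reacting atom; both stay on the carbon of the difluoromethyl group.

Reading across the arrow, two bonds form, H1-C7 and H3-O2, and two break, H1-C1 and O3-H3. C1-O3 rises to a double bond and C7-O2 drops to a single bond. So H1 passes from carbon to carbon, and H3 from oxygen to oxygen. Both C1 and C7 keep their carbon neighbours as drawn: C1 its methyl group, C7 the stereocentre. On the product side, `C[CH:1]=[O:3]` holds C1 and O3, and `C[C@H](C(F)F)[CH2:7][OH:2]` holds C7, O2, H1 and H3. The step drawn here, read from left to right, is an uncatalysed transfer of two hydrogens from an alcohol to a carbonyl group.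

The drawing leaves the energies open, and it leaves open how far the atoms have moved at any point of the path. The setting, unless another is named: electronic energy, B3LYP-D3(BJ)/def2-SVP, the gas phase, with a barrier measured from the complex of the two partners. Bond orders are Wiberg bond orders in the IAO basis.

H1 and H3 are the atoms to look at along the path. In the calculation, the point at 4% of the stretch of the path in which the bonds change has an electronic energy at B3LYP-D3(BJ)/def2-SVP in the gas phase of 11.1 kcal/mol above the complex of the two partners, with 1.88 Å for H1-C7 (bond order 0.06), 1.68 Å for H3-O2 (0.09), 1.12 Å for H1-C1 (0.87), 0.98 Å for O3-H3 (0.78).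

Where does the transition state lie? The transition state is reached at 51% of the stretch of the path in which the bonds change. How far have the four forming and breaking bonds moved there? The four forming and breaking bonds have made 49% of their change in bond order at the transition state, on average: by that measure (under 40% early, over 60% late) it is central; where it lies on the way, in per cent of the stretch, is another measure. How high does the path stand at that saddle point? The calculation puts it at a barrier of 28.2 kcal/mol in electronic energy above the complex of the two partners at B3LYP-D3(BJ)/def2-SVP in the gas phase. The same saddle point carries a barrier of 32.2 kcal/mol in electronic energy above the complex of the two partners at ωB97M-V/def2-TZVP//B3LYP-D3(BJ)/def2-SVP in the gas phase. Along the path the bonds change in one stage.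

Now C7 and O2 come into view, the atoms that take up H1 and H3. On the computed path, the point at 76% of the stretch of the path in which the bonds change has an electronic energy at B3LYP-D3(BJ)/def2-SVP in the gas phase of 15.2 kcal/mol above the complex of the two partners, with 1.12 Å for H1-C7 (bond order 0.82), 0.99 Å for H3-O2 (0.71), 1.67 Å for H1-C1 (0.12), 1.48 Å for O3-H3 (0.16). From the point at 76% of that stretch the energy has 19.6 kcal/mol yet to fall to the minimum at the product end of the path. The step has a reaction energy of -4.4 kcal/mol in electronic energy between the minima at the two ends of the path at B3LYP-D3(BJ)/def2-SVP in the gas phase.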